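`[Rh+2:6]<-1<-2<-3<-4(<-[n:1]5c6c(c(c(c(=O)n6C)C(=O)NCC(=O)O)O)ccc5-c5cccn[cH:4]5)([O:2]C(=[O:5])C)<-[cH]5[cH-]4[cH]1[cH]3[cH]52>>[Rh+2:6]<-1<-2<-3<-4<-5([c:4]6c(-c7ccc8c(O)c(C(NCC(O)=O)=O)c(=O)n(c8[n:1]57)C)cccn6)(<-[cH-]5[cH]1[cH]4[cH]3[cH]25)<-[O:2]=C([OH:5])C`

I start at the far end, at the acid tail of the glycine amide. The amide leads me onto a pyridone ring with a hydroxy group beside it and a methyl group on its nitrogen. That ring is fused to a pyridine ring, and there I reach N1, which lends electrons to Rh6. On the carbon beside N1 hangs a second pyridine ring. C4 sits next to the nitrogen of that ring, and H4 sits on C4. The source of energies and structures is the neural network potential OrbMol v2. O2 lies on the acetate, and O5 is its other oxygen. At the start Rh6 carries cyclopentadienyl and acetate. The step is a carbon-hydrogen cleavage at rhodium in which a bound carboxylate takes the hydrogen. In the drawing Rh6-C4 and H4-O5 form while C4-H4 breaks. At the start C4 touches Rh6, a contact that is not drawn.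

I stop at the metal and ask what the drawing leaves open. How far does C4 travel to reach Rh6? Where is H4 at the saddle, and along what line does it pass from C4 to O5? Does O2 let go of the metal? Does N1 hold on?

At the start Rh6-C4 is 2.57 Å, at the saddle point 2.21 Å, at the end 1.99 Å. At the start C4-H4 is 1.09 Å, at the transition state 1.26 Å. H4-O5 moves from 1.43 Å at the saddle to 0.98 Å at the end. The angle C4-H4-O5 measures 161° in the transition state. At the saddle point Rh6-O2 is 2.08 Å; it is 2.02 Å at the start and 2.15 Å at the end. Rh6-N1 is 2.19 Å at the start, 2.19 Å at the saddle and 2.16 Å at the end. The angle N1-Rh6-C4 goes from 77° in the transition state to 79° at the end.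

Now I turn to the energies. OrbMol v2 was fitted to ωB97M-V/def2-TZVPD, and a small network taught at that level on like steps corrected the electronic energies. The system is a singly charged cation, taken without a counterion. The measure is gas-phase electronic energy, from the starting minimum. I read a climb of 8.1 kcal/mol to the saddle point. The barrier rests on one initial conformer. The step ends 21.0 kcal/mol below its start, which leaves an activation barrier of 29.1 kcal/mol for the way back. Zero-point energy is left out of the electronic energies, and a hydrogen moves in this step. The start is the form with one arm of the carboxylate free, and the cost of reaching it from the chelate is not counted. This is a single step of the cycle, from a complex taken as formed.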